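`N#C[C:8]#[N+:2][O-:1].COC(=O)[C:6](CO)=[CH2:9]`

I start with the bonds. C8-C9 forms. O1-C6 forms. Those are the two new bonds, and nothing in the drawing breaks outright. C8-N2 drops to a double bond. C9-C6 drops to a single bond.

Now the molecules. One partner is `N#C[C:8]#[N+:2][O-:1]`. Its C8 carries a cyano group, N2 bears the formal positive charge, O1 the formal negative charge. The other partner is `COC(=O)[C:6](CO)=[CH2:9]`. Its C9 is a methylene end. Its C6 carries the ester group and the hydroxymethyl group. I read the product as `COC(=O)[C@@:6]1(CO)[O:1][N:2]=[C:8](C#N)[CH2:9]1`. O1, N2, C8, C9 and C6 make a ring of five atoms there. C6 is now a stereocentre holding four different neighbours.

I write down my questions. How high is the climb? Where on the path does the transition state lie? Do the two new bonds change together or one after the other? How do the two new contacts stand in the middle of the path, and how near its end?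

I need conventions to go on. For the energies: unless something else is named, an energy here is an electronic energy at B3LYP-D3(BJ)/def2-SVP in the gas phase, and a barrier is counted from the complex of the two partners. For the bonds: the bond orders are of Wiberg's kind, in the IAO basis.

I take the height of the climb to begin with. The computed path has a barrier of 12.6 kcal/mol in electronic energy above the complex of the two partners at B3LYP-D3(BJ)/def2-SVP in the gas phase. A second look at the same geometry yields a barrier of 14.5 kcal/mol in electronic energy above the complex of the two partners at ωB97M-V/def2-TZVP//B3LYP-D3(BJ)/def2-SVP in the gas phase.

Next, the place of that top. In the calculation, the transition state comes at 26% of the stretch of the path in which the bonds change. The reacting atoms form a ring of five atoms there, with the ester carbonyl group s-trans to the reacting C9-C6 double bond.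

Now I walk on toward the product. I want a point in the middle of the stretch. What I look at there is the carbon-carbon contact at the methylene end, and beside it the oxygen-carbon contact at the substituted carbon. I find that 51% into the stretch of the path in which the bonds change, the electronic energy at B3LYP-D3(BJ)/def2-SVP in the gas phase stands at 2.6 kcal/mol above the complex of the two partners; C8-C9 is 1.81 Å long (bond order 0.72), O1-C6 is 2.25 Å long (0.39).

I keep my eye on the same two contacts and move to the product end. There the question is what length and bond order each of them has reached, and where the energy stands. Here 98% into that stretch the energy stands at -28.2 kcal/mol; C8-C9 is 1.53 Å long (bond order 0.97), O1-C6 is 1.63 Å long (0.80).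

That leaves the question of sequence. Two bonds, one ring: which of them changes when? On this the calculation is clear: along the path O1-C6 lags behind C8-C9.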